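`COC(=O)[C:8](/[CH:7]=[N:3]/C1CC1)=[N+:6]=[N-:5]`

Which bonds have to be made and which broken, among N3, N5, C7 and C8, in this reaction: `COC(=O)[C:8](/[CH:7]=[N:3]/C1CC1)=[N+:6]=[N-:5]>>COC(=O)[c:8]1[cH:7][n:3](C2CC2)[n:5][n:6]1`?

As drawn, from left to right, this step is a ring closure of an alpha-diazoimine to a 1,2,3-triazole.

What stands on the left? An open chain with two functions on neighbouring carbons. C8 is the carbon of a diazo group, in which N6 bears the formal positive charge and N5, the terminal nitrogen, bears the formal negative charge. C7 is the carbon of an imine, and its double bond runs to N3.

What stands on the right? One five-membered ring of two carbons and three nitrogens, with no formal charge on any atom.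

Which bonds differ between the two drawings? N3-N5 forms, and it is the one new bond between atoms that were unjoined on the left. No pair of atoms joined on the left is parted on the right, so no bond breaks outright. With the ring written in alternating single and double bonds, N3-C7 and N6-C8 each drop to a single bond and C7-C8 rises to a double bond.

What do the reacting atoms carry? N3 bears the cyclopropyl group, C7 bears one hydrogen, and C8 bears the methyl ester group. N5 bears no substituent on either side.

A single level serves throughout, B3LYP-D3(BJ)/def2-SVP in the gas phase, for geometries and harmonic frequencies too; throughout this class one molecule becomes another; a reaction energy here is the product side's energy less the reactant side's, taken between the reactant and the product, each at its lowest located minimum; free energies are for ideal gases at 298.15 K, each species at 1 atm. In electronic energy the reaction energy is -14.5 kcal/mol, in free energy -11.7 kcal/mol: this step's correction comes to +2.8 kcal/mol. The entropy term alone comes to +1.6 kcal/mol: as many molecules leave as entered, and what changes is mostly vibration; zero-point energy and thermal enthalpy make up the other +1.2 kcal/mol of the correction. Whatever the class, over 14,077 computed steps in which one molecule becomes another, the largest with 26 non-hydrogen atoms, the median correction is 0.0 kcal/mol, four in five from -1.7 kcal/mol to +2.8 kcal/mol; where no class is known, nothing is added to the electronic reaction energy; keep a margin of 2.8 kcal/mol. Among 92 counted steps of this class the median correction is +3.1 kcal/mol; +2.3 kcal/mol to +3.7 kcal/mol holds four in five; the step told here stands inside that range. The reaction energy in free energy of a further step of this class is estimated by its electronic reaction energy plus 3.1 kcal/mol, the margin being 0.8 kcal/mol (how far that range reaches from its median); what the margin covers is the correction's spread, not the error of a reaction energy. This step by the coarser rule: -14.5 kcal/mol unchanged, against -11.7 kcal/mol from the calculation, a gap of 2.8 kcal/mol, inside that rule's margin of 2.8 kcal/mol. Worked with the class's median, -14.5 kcal/mol plus 3.1 kcal/mol comes to -11.4 kcal/mol, 0.3 kcal/mol from the computed -11.7 kcal/mol, inside the class's margin of 0.8 kcal/mol; on this step the class's rule is the closer of the two.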